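Question: how far along its path does the saddle point of this step lie, and does that place go with the step's class?

At the reactant end of the path every bond is still as drawn, and two partners stand side by side. One is diazoethane, `C[CH:7]=[N+:6]=[N-:4]`. Its carbon C7 bears a methyl group and one hydrogen and is doubly bonded to N6, the central nitrogen, which carries the formal positive charge. N6 is doubly bonded to the terminal nitrogen N4, which carries the formal negative charge. The other partner is methanesulfonyl cyanide, `CS(=O)(=O)[C:5]#[N:8]`. Its nitrile carbon C5 is triply bonded to N8 and singly bonded to the sulfur of a methanesulfonyl group, a sulfur that also holds two oxygens and a methyl group.

The whole change, with the reacting atoms labelled, is `C[CH:7]=[N+:6]=[N-:4].CS(=O)(=O)[C:5]#[N:8]>>CS(=O)(=O)[C:5]1=[N:8][N:4]=[N:6][C@@H:7]1C`.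

As drawn, from left to right, this step is a 1,3-dipolar cycloaddition of a diazo compound to a nitrile.

Two bonds form in this step. C7-C5 forms and joins the substituted carbon of the diazo unit to the nitrile carbon. N4-N8 forms and joins the terminal nitrogen of the diazo unit to the nitrile nitrogen. No bond breaks outright, as drawn. C7-N6 drops to a single bond, and C5-N8 drops to a double bond.

The product is `C[C@H:7]1[N:6]=[N:4][N:8]=[C:5]1S(C)(=O)=O`, a ring of five atoms, which runs C7, C5, N8, N4, N6 and back to C7. It holds one double bond between C5 and N8 and another between N4 and N6.

The groups at the reacting atoms stay where they stood. The methanesulfonyl group sits on C5, which is now a ring carbon with a double bond to N8. The methyl group and the hydrogen sit on C7, which is now a saturated ring carbon, drawn with one definite configuration. N4, N6 and N8 bear no substituent on either side of the arrow.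

Along the path, the five reacting atoms C7, C5, N8, N4 and N6 form a ring of five atoms at the saddle point.

Energies are electronic, at B3LYP-D3(BJ)/def2-SVP in the gas phase, counted from the complex of the two partners; how far a bond has come means the share made of its change in Wiberg bond order between the path's two ends.

This step's barrier is 3.7 kcal/mol and its reaction energy -18.5 kcal/mol.

The saddle point has C7-C5 at 2.04 Å (bond order 0.39) and N4-N8 at 2.59 Å (bond order 0.17).

On the mean the two forming bonds have come 26% of their way at the saddle point; the 53 steps of its class computed alike show a median of 33%, eight of ten between 28% and 37%: this step lies under the lower end of that span.

Of these steps the half with a reaction energy of -10.0 kcal/mol or under has its saddle points at a median of 31%, the other half at 36%: in this class the bonds have come less far at the saddle points of the more downhill steps; this step is of the more downhill half.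

Beside two other classes computed alike, from the most downhill on, each with its median reaction energy and the median of how far the bonds have come at its saddle points: 154 steps of the kind a 1,3-dipolar cycloaddition of an azide to an alkyne: -66.5 kcal/mol, 22%; 118 steps of the kind a six-electron ring closure of a dienylketene to a cyclohexa-2,4-dienone: -28.6 kcal/mol, 27%; this step's own class, 53 steps: -10.0 kcal/mol, 33%.

Of every 100 steps of this step's class 55 have the bond in C7-C5's place further along at the saddle point, 0 the one in N4-N8's place, and in 45 the two are level or no call can be made; in this step C7-C5 is the further along.

On a next step of this step's class allow for 5 points to either side of the class's median: eight of ten or more of its steps lie within that; less far the more downhill that next step is.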